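All right, here is what we have on the board: `c1c[c:1]([C:7](=[O:6])[N-:8][Cl:2])ccn1>>c1c[c:1]([N:8]=[C:7]=[O:6])ccn1.[Cl-:2]`. On the left, N8 carries a formal negative charge and the chlorine Cl2, and it is bonded to the carbonyl carbon C7. C7 holds O6 and is bonded to C1, the ring carbon para to the pyridine nitrogen.

As drawn, from left to right, this step is a Hofmann rearrangement of an N-haloamide anion to an isocyanate and a halide ion.

Across the arrow, C1-N8 forms, while C1-C7 breaks and N8-Cl2 breaks. C7-N8 rises to a double bond, and Cl2 leaves as a chloride ion.

What should we look for along the way? From the structures one would expect C1 to bridge between C7 and N8 as the nitrogen-chlorine bond stretches. The forecaster reasoned that the ring nitrogen would draw electron density away from C1, so that C1 would migrate less willingly to N8. The forecaster argued that the same pull would make the nitrogen anion less ready to lose chloride, which would also raise the barrier. The surrounding continuum should ease the departure of chloride. For the overall energy, the forecaster judged that the step would release energy, since a weak nitrogen-chlorine bond would give way to a stabilised chloride ion. The amide anion should also become a neutral isocyanate with two strong double bonds.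

Now we want a number, so let us agree on our terms: what follows is electronic energy at ωB97M-V/def2-TZVP on geometries from B3LYP-D3(BJ)/ma-def2-SVP (with p functions on hydrogen) in a conductor-like polarizable continuum model of water wherever nothing else is named, with each barrier counted from the reactant at its lowest located minimum; the geometries were optimised in that medium too. How high is the saddle point? The calculation places it at a barrier of 24.8 kcal/mol in electronic energy above the reactant at its lowest located minimum at ωB97M-V/def2-TZVP//B3LYP-D3(BJ)/ma-def2-SVP (with p functions on hydrogen) in a conductor-like polarizable continuum model of water.

The blind forecast of 23.0 kcal/mol for the barrier in electronic energy above the reactant at its lowest located minimum at ωB97M-V/def2-TZVP//B3LYP-D3(BJ)/ma-def2-SVP (with p functions on hydrogen) in a conductor-like polarizable continuum model of water came out 1.8 kcal/mol too low, which counts as a hit.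

From where do we count? The path has a starting point of its own at its reactant end, and from there we read a barrier of 24.8 kcal/mol in electronic energy above the minimum at the reactant end of the path at ωB97M-V/def2-TZVP//B3LYP-D3(BJ)/ma-def2-SVP (with p functions on hydrogen) in a conductor-like polarizable continuum model of water.

Next we keep the structures and change the level: on the geometries optimised at B3LYP-D3(BJ)/ma-def2-SVP (with p functions on hydrogen), the saddle point's and those of the minima on both sides, the barrier in electronic energy above the reactant at its lowest located minimum in a conductor-like polarizable continuum model of water comes to 17.4 kcal/mol at B3LYP-D3(BJ)/ma-def2-SVP (with p functions on hydrogen), 19.1 kcal/mol at B3LYP-D3(BJ)/def2-TZVP, 22.4 kcal/mol at PBE0-D3(BJ)/def2-TZVP, 23.4 kcal/mol at ωB97X-D/def2-TZVP and 24.8 kcal/mol at ωB97M-V/def2-TZVP.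

Where does the step lead? The path closes on a reaction energy in electronic energy between the minima at the two ends of the path at ωB97M-V/def2-TZVP//B3LYP-D3(BJ)/ma-def2-SVP (with p functions on hydrogen) in a conductor-like polarizable continuum model of water that comes to -37.8 kcal/mol. Beside it stands a reaction energy in electronic energy between the minima at the two ends of the path at B3LYP-D3(BJ)/ma-def2-SVP (with p functions on hydrogen) in a conductor-like polarizable continuum model of water that comes to -45.9 kcal/mol. We also have a reaction energy in electronic energy between the separate, relaxed molecules of the two sides at ωB97M-V/def2-TZVP//B3LYP-D3(BJ)/ma-def2-SVP (with p functions on hydrogen) in a conductor-like polarizable continuum model of water that comes to -34.7 kcal/mol.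

The blind forecast of -38.0 kcal/mol for the reaction energy in electronic energy between the separate, relaxed molecules of the two sides at ωB97M-V/def2-TZVP//B3LYP-D3(BJ)/ma-def2-SVP (with p functions on hydrogen) in a conductor-like polarizable continuum model of water came out 3.3 kcal/mol too low.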